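At the reactant end of the path two separate molecules lie side by side. One is `CC(=O)[C:9]#[N+:6][O-:5]`, in which an acetyl group sits on C9, C9 is drawn with a triple bond to N6, and N6 carries a formal positive charge next to the formally negative O5. The other is `COC[C:2]#[C:3]C`, an alkyne whose C2 bears a methoxymethyl group and whose C3 bears a methyl group. The product is `COC[c:2]1[c:9](C(C)=O)[n:6][o:5][c:3]1C`, a ring of five atoms made up of C2, C9, N6, O5 and C3. Reading the two sides against each other gives the list of events. C9-C2 forms and O5-C3 forms, so the three-atom chain from C9 to O5 is joined at both of its ends to the two alkyne carbons. Within the chain, the triple bond C9-N6 is drawn as a ring bond of reduced order in the product, and the same holds for the alkyne bond C2-C3. At the transition state the reacting atoms form a ring of five atoms.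

The drawn structures leave several things open. Where on the path does the energy reach its top, and how high is that top? How long are the two new bonds there? Do the two ring closures go together or one after the other?

Two conventions are needed for what comes next. For the energies, the level is B3LYP-D3(BJ)/def2-SVP in the gas phase and the energies are given in electronic energy, unless something else is named; a barrier is counted from the complex of the two partners. For the bonds, the bond orders are of Wiberg's kind, in the IAO basis.

The place to look is the top of the profile, and the quantities to read there are the two contacts between the partners, carbon to carbon on one side and oxygen to carbon on the other. In the computed path, 20% into the stretch of the path in which the bonds change, the electronic energy at B3LYP-D3(BJ)/def2-SVP in the gas phase stands at 16.0 kcal/mol above the complex of the two partners; C9-C2 is 2.28 Å long (bond order 0.24), O5-C3 is 2.47 Å long (0.15). The height of this point is the barrier of the step: the optimised structures yield a barrier in electronic energy above the complex of the two partners at B3LYP-D3(BJ)/def2-SVP in the gas phase that comes to 16.0 kcal/mol. A single-point energy on the same geometries gives a barrier in electronic energy above the complex of the two partners at ωB97M-V/def2-TZVP//B3LYP-D3(BJ)/def2-SVP in the gas phase that comes to 18.3 kcal/mol.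

Beyond the top, the same two contacts remain the things to watch, now on the product side of the profile, where the five-membered ring of the product takes its form. The energy relative to the complex and the two bond orders are again the quantities of interest. At this stage of the computed path, 74% into the stretch of the path in which the bonds change, the electronic energy at B3LYP-D3(BJ)/def2-SVP in the gas phase stands at 28.7 kcal/mol below the complex of the two partners; C9-C2 is 1.59 Å long (bond order 1.00), O5-C3 is 1.84 Å long (0.73).

What remains is the question of sequence for the two ring closures. Over the whole stretch, along the path C9-C2 changes before O5-C3.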